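Let us put the two structures side by side, `CC1(C)[NH:9][C@H:3]1C#N` on the left and `CC1(C)[NH2+:9][C-:3]1C#N` on the right, and begin where the forecaster began. The forecaster pictured a hydrogen that hops between two neighbouring ring atoms, with nothing from outside to carry it. We can read the same off the drawing. H3 sits on C3, the ring carbon that also bears the cyano group. N9 is the ring nitrogen directly bonded to C3. The bond C3-H3 breaks and the bond N9-H3 forms. On the right N9 carries a formal positive charge and C3 a formal negative one. The third ring atom, with its two methyl groups, keeps all its bonds. The three reacting atoms, C3, H3 and N9, make a ring of three at the saddle point.

Now the forecaster's chain of thought. The forecaster reasoned that a hydrogen bridging two atoms already bonded to each other would have poor overlap, so it expected the shift to be intrinsically costly. The forecaster thought that a product with separated charges and no surrounding medium should lie high above the starting aziridine. It reasoned that the cyano group on C3 would spread the developing negative charge, and that this should take something off the barrier. From these three considerations the forecaster guessed its barrier. On the look of the saddle point, the forecaster argued that a high-lying product should pull the transition state toward itself. It expected the bond from carbon to hydrogen to be stretched beyond its normal length, and it expected the bond from nitrogen to hydrogen to be only somewhat elongated.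

So much for what one sees without a computer. We turn to the geometry that the calculation gives. H3 starts out with C3-H3 at 1.10 Å at the reactant end of the path. At the top of the path the calculation places N9-H3 at 1.21 Å and C3-H3 at 1.35 Å at the transition state. Once H3 has arrived, we have N9-H3 at 1.02 Å at the product end of the path. As for the course of events, along the path the bonds change in one stage.

How far along are the bonds at the top? A word on terms: by bond order is meant the Wiberg bond order in the IAO basis, by charge the IAO charge, at B3LYP-D3(BJ)/def2-SVP. The calculation gives N9-H3 with a bond order of 0.48 at the transition state and C3-H3 with a bond order of 0.40. Expressed as progress, the two forming and breaking bonds have made 55% of their change in bond order on average. The charges tell us where the electrons go. For the carbon the calculation gives -0.08 e on C3 at the reactant end of the path, and then -0.23 e on C3 at the transition state. The migrating hydrogen itself carries 0.28 e on H3.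

Now we need energies, and a convention for them: unless something else is named, an energy here is an electronic energy at M06-2X/def2-TZVP on geometries from B3LYP-D3(BJ)/def2-SVP in the gas phase, and a barrier is counted from the minimum at the reactant end of the path. For the two ends, the calculation gives a reaction energy of 40.6 kcal/mol in electronic energy between the minima at the two ends of the path at M06-2X/def2-TZVP//B3LYP-D3(BJ)/def2-SVP in the gas phase. For the climb we can ask three functionals, and on this one geometry the barrier in electronic energy above the minimum at the reactant end of the path in the gas phase comes to 61.4 kcal/mol at B3LYP-D3(BJ)/def2-SVP, 61.9 kcal/mol at ωB97M-V/def2-TZVP and 63.7 kcal/mol at M06-2X/def2-TZVP.

That leaves us to go through the guesses one at a time. On the height of the climb, the blind forecast of 48.0 kcal/mol for the barrier in electronic energy above the minimum at the reactant end of the path at M06-2X/def2-TZVP//B3LYP-D3(BJ)/def2-SVP in the gas phase came out 15.7 kcal/mol too low. On where the saddle point lies along the path, the blind forecast that the transition state would be late does not hold: the saddle point is central. On the forming bond, the blind forecast of 1.28 Å for N9-H3 at the transition state came out 0.07 Å too long, which counts as a hit. On the breaking bond, the forecast of 1.42 Å for C3-H3 came out 0.07 Å too long, which counts as a hit.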